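What can be trusted before any number appears? Only the drawing. In `[CH3:9][OH:8].COc1cccc([C:5](C(F)F)=[O:3])c1>>[CH2:9]=[O:8].COc1cccc([C@H:5](C(F)F)[OH:3])c1` the carbonyl carbon C5 carries a difluoromethyl group and a 3-methoxyphenyl ring, and the methoxy group stands meta to the ring carbon bonded to C5. In `[CH3:9][OH:8].FC(F)[C:5](c1ccccn1)=[O:3]>>[CH2:9]=[O:8].FC(F)[C@@H:5](c1ccccn1)[OH:3]` the difluoromethyl group stays on C5, and the ring on C5 is now 2-pyridyl, with its nitrogen next to the ring carbon bonded to C5. The one change therefore sits directly on an atom that gains a bond. The methanol partner, `[CH3:9][OH:8]`, is identical in both drawings. Two bonds form, H9-C5 and H8-O3, and two break, H9-C9 and O8-H8. On paper, C9-O8 rises to a double bond and C5-O3 drops to a single bond.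

What should swapping the ring do to the barrier? The forecaster reasoned that the hydride move to C5 would be the rate-determining event. It reasoned that a more electron-poor carbonyl would lower the barrier. The forecaster judged that the 2-pyridyl ring would pull density away from C5 through its nitrogen. The 3-methoxyphenyl ring should be close to electronically neutral, with the meta methoxy group unable to reach C5 by donation. The forecaster concluded that the 2-pyridyl member would have the lower barrier. It also guessed a size for that gap. Energies are given in electronic energy at ωB97M-V/def2-TZVP//B3LYP-D3(BJ)/def2-SVP in the gas phase, unless something else is named, and a barrier is counted from the separated molecules. The blind forecast that the 2-pyridyl member would have the lower barrier holds: the barrier in electronic energy above the separated molecules at ωB97M-V/def2-TZVP//B3LYP-D3(BJ)/def2-SVP in the gas phase for the 3-methoxyphenyl member, 31.3 kcal/mol, is higher than that for the 2-pyridyl member, 30.2 kcal/mol. On the size of the gap, the blind forecast of 2.5 kcal/mol for the gap by which the 2-pyridyl member would lie below the other, both barriers taken in electronic energy above the separated molecules at ωB97M-V/def2-TZVP//B3LYP-D3(BJ)/def2-SVP in the gas phase, came out 1.4 kcal/mol too large, which counts as a hit. Stated from one member to the other, the barrier in electronic energy above the separated molecules at ωB97M-V/def2-TZVP//B3LYP-D3(BJ)/def2-SVP in the gas phase of the 3-methoxyphenyl member lies 1.1 kcal/mol above that of the 2-pyridyl member.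

A barrier is one figure, and a sceptic wants to look inside the transition states. One measure has to be fixed for that: by bond order is meant the Wiberg bond order in the IAO basis, at B3LYP-D3(BJ)/def2-SVP. Start at the atom that carries the change: C5 takes H9 from C9. What does the 3-methoxyphenyl member show for that pair of bonds? At the transition state of the 3-methoxyphenyl member, H9-C9 and H9-C5 are about equally far along. Then O3, bonded to C5, takes H8 from O8. H8-O3 and O8-H8 are about equally far along at the transition state of the 3-methoxyphenyl member. What of the 2-pyridyl member, with all four bonds in view? H9-C5, H8-O3, H9-C9 and O8-H8 are about equally far along at the transition state of the 2-pyridyl member. Setting the members side by side, the two members are about the same in the mean share of their change in bond order that the four forming and breaking bonds have made, the share of its change in bond order that H9-C5 has made, the share of its change in bond order that H8-O3 has made, the share of its change in bond order that H9-C9 has made, the share of its change in bond order that O8-H8 has made and the synchronicity, all at the transition state. Where on the path does the saddle point stand? The transition state is central in both members.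

Where does each step end? The reaction energy in electronic energy between the separate, relaxed molecules of the two sides at ωB97M-V/def2-TZVP//B3LYP-D3(BJ)/def2-SVP in the gas phase for the 2-pyridyl member, -1.2 kcal/mol, is lower than that for the 3-methoxyphenyl member, 3.5 kcal/mol. One check remains: what do the two barriers look like at the level that supplied the geometries? The barrier in electronic energy above the separated molecules at B3LYP-D3(BJ)/def2-SVP in the gas phase for the 3-methoxyphenyl member, 22.2 kcal/mol, is higher than that for the 2-pyridyl member, 21.1 kcal/mol.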